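Question: how high is the barrier of the step `CC(=O)N[c:2]1o[cH:9][cH:5][cH:6]1.C/[CH:8]=[CH:1]\C=O>>CC(=O)N[C@@:2]12O[C@@H:9]([CH:5]=[CH:6]1)[C@@H:1](C=O)[C@H:8]2C`, and how far does that number differ from level to level?

On the five-membered ring, C2 carries the acetamido group and is bonded to the ring oxygen. C9, the other carbon on that oxygen, carries a hydrogen, and C5 and C6 lie between the two. In the partner, C8 carries a methyl group and C1 carries a formyl group. Comparing the two sides of the drawing, C2-C8 and C9-C1 form. C8-C1, C2-C6 and C5-C9 each drop to a single bond, and C6-C5 rises to a double bond. The step drawn here, read from left to right, is a Diels-Alder reaction.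

The saddle point and the minima on both sides were optimised at B3LYP-D3(BJ)/def2-SVP, and every other level here is a single point on those geometries. At the saddle point the reacting atoms form a ring of six atoms, and the transition state is endo, with the formyl group s-cis to the reacting C8-C1 double bond. What height does the saddle point have, and what does each single point give?

Energies are given in electronic energy at B3LYP-D3(BJ)/def2-SVP in the gas phase and a barrier is counted from the separated molecules, unless something else is named. The calculation finds a barrier that comes to 18.4 kcal/mol above the separated molecules, in electronic energy at B3LYP-D3(BJ)/def2-SVP in the gas phase. Between the two sides lies a -6.4 kcal/mol reaction energy between the separate, relaxed molecules of the two sides, in electronic energy at B3LYP-D3(BJ)/def2-SVP in the gas phase.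

What remains once the dispersion term is stripped off? That single point gives a barrier that comes to 29.9 kcal/mol above the separated molecules, in electronic energy at B3LYP/def2-SVP//B3LYP-D3(BJ)/def2-SVP in the gas phase. For the two sides it has a 4.0 kcal/mol reaction energy between the separate, relaxed molecules of the two sides, in electronic energy at B3LYP/def2-SVP//B3LYP-D3(BJ)/def2-SVP in the gas phase. At B3LYP-D3(BJ)/def2-SVP, in electronic energy, the D3(BJ) dispersion term lowers the barrier, counted from the separated molecules, by 11.5 kcal/mol.

Now another functional on the same basis set. The step has a barrier that comes to 14.9 kcal/mol above the separated molecules, in electronic energy at PBE0-D3(BJ)/def2-SVP//B3LYP-D3(BJ)/def2-SVP in the gas phase, paired with a -15.1 kcal/mol reaction energy between the separate, relaxed molecules of the two sides, in electronic energy at PBE0-D3(BJ)/def2-SVP//B3LYP-D3(BJ)/def2-SVP in the gas phase. In electronic energy in the gas phase, the change from B3LYP-D3(BJ)/def2-SVP to PBE0-D3(BJ)/def2-SVP//B3LYP-D3(BJ)/def2-SVP lowers the barrier, counted from the separated molecules, by 3.5 kcal/mol.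

A third functional, again on the same basis set, comes next. Its single point yields a barrier that comes to 19.9 kcal/mol above the separated molecules, in electronic energy at ωB97X-D/def2-SVP//B3LYP-D3(BJ)/def2-SVP in the gas phase, paired with a -13.4 kcal/mol reaction energy between the separate, relaxed molecules of the two sides, in electronic energy at ωB97X-D/def2-SVP//B3LYP-D3(BJ)/def2-SVP in the gas phase. In electronic energy in the gas phase, the change from B3LYP-D3(BJ)/def2-SVP to ωB97X-D/def2-SVP//B3LYP-D3(BJ)/def2-SVP raises the barrier, counted from the separated molecules, by 1.5 kcal/mol.

What happens when the basis set changes and this functional stays? The answer is a barrier that comes to 23.3 kcal/mol above the separated molecules, in electronic energy at ωB97X-D/def2-TZVP//B3LYP-D3(BJ)/def2-SVP in the gas phase, paired with a -9.7 kcal/mol reaction energy between the separate, relaxed molecules of the two sides, in electronic energy at ωB97X-D/def2-TZVP//B3LYP-D3(BJ)/def2-SVP in the gas phase. In electronic energy in the gas phase, the change from B3LYP-D3(BJ)/def2-SVP to ωB97X-D/def2-TZVP//B3LYP-D3(BJ)/def2-SVP raises the barrier, counted from the separated molecules, by 4.9 kcal/mol.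

One single point remains, on that same basis set with a fourth functional. It brings a barrier that comes to 21.1 kcal/mol above the separated molecules, in electronic energy at ωB97M-V/def2-TZVP//B3LYP-D3(BJ)/def2-SVP in the gas phase, paired with a -13.5 kcal/mol reaction energy between the separate, relaxed molecules of the two sides, in electronic energy at ωB97M-V/def2-TZVP//B3LYP-D3(BJ)/def2-SVP in the gas phase. In electronic energy in the gas phase, the change from B3LYP-D3(BJ)/def2-SVP to ωB97M-V/def2-TZVP//B3LYP-D3(BJ)/def2-SVP raises the barrier, counted from the separated molecules, by 2.7 kcal/mol.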